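`C/[N+:9]([CH2-:2])=[CH:1]/[C:4](C)=O.CS[C:8]#[CH:6]`

An acetyl group sits on C1, a methyl group on N9 next to it, and a methylthio group on C8 in the reaction as drawn, `C/[N+:9]([CH2-:2])=[CH:1]/[C:4](C)=O.CS[C:8]#[CH:6]>>CS[C:8]1=[CH:6][CH2:2][N:9](C)[C@@H:1]1[C:4](C)=O`.

The step drawn here, read from left to right, is a 1,3-dipolar cycloaddition of an azomethine ylide to an alkyne.

What are the two molecules on the left? The ylide is a chain of three heavy atoms, C1, N9 and C2. It carries a formal positive charge on N9 and a formal negative charge on its methylene end, C2. C1 is the end that bears the acetyl group and one hydrogen. The other molecule is an alkyne: C6 is its terminal carbon with one hydrogen, and C8 bears the sulfur.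

Which bonds change? Two bonds form: C1-C8 joins the acetyl-bearing carbon to the sulfur-bearing carbon, and C2-C6 joins the methylene end to the terminal alkyne carbon. C8-C6 drops from a triple to a double bond. The double bond from C1 to N9 is drawn single on the right, and both formal charges are gone.

What stands on the right? One neutral molecule, with a ring of five atoms, one of them nitrogen. C1 is a stereocentre there, drawn in a single configuration.

What shape does the acetyl group have at the transition state? It is s-cis: its oxygen stands on the same side of its bond to C1 as the double bond from C1 to N9.

The level is B3LYP-D3(BJ)/def2-SVP in the gas phase, for geometries and harmonic frequencies too; both reaction energies are taken between the separate, relaxed molecules of the two sides, the reactant side's energy being taken off the product side's; the class is one in which two molecules become one.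

This step has an electronic reaction energy of -71.6 kcal/mol; with zero-point energy it stands at -67.5 kcal/mol: a correction of +4.1 kcal/mol.

Zero-point energy is what vibrations hold even at absolute zero; where two molecules join, part of their translation and rotation turns into new vibrations, which add to the product side's zero-point energy.

Over 22,029 computed steps of every class in which two molecules become one (up to 28 non-hydrogen atoms), around a median of +4.5 kcal/mol, four in five of the corrections lie from +3.4 kcal/mol to +5.6 kcal/mol; without a class to go by, the estimate is the electronic reaction energy plus 4.5 kcal/mol, give or take 1.1 kcal/mol. That count is mostly of cycloadditions, though, and a whole class of any kind can lie outside its margin.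

In this one class 482 steps are counted: median correction +4.8 kcal/mol, four fifths of them between +4.2 kcal/mol and +5.8 kcal/mol; this step lies under that range.

The class's rule gives a further step's reaction energy with zero-point energy as its electronic reaction energy plus 4.8 kcal/mol, give or take 1.0 kcal/mol (how far that range reaches from its median); such a margin covers the correction alone and says nothing of how accurate either reaction energy is.

On this step, by the count of molecules alone, -71.6 kcal/mol plus 4.5 kcal/mol gives -67.1 kcal/mol, 0.4 kcal/mol from the computed -67.5 kcal/mol: inside the count's margin of 1.1 kcal/mol.

With the class known, -71.6 kcal/mol plus 4.8 kcal/mol comes to -66.8 kcal/mol, which leaves 0.7 kcal/mol to the computed -67.5 kcal/mol, inside the class's margin of 1.0 kcal/mol; of the two the rule by the count of molecules lands nearer; since the class's margin is the longer side of the class's range, a step beyond the end nearer the median can still lie inside that margin.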